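`COC(=O)O[C@@H:4](C)[C:9](=O)[N:7]=[N+:6]=[N-:1]>>COC(=O)O[C@@H:4](C)[N:7]=[C:9]=O.[N:6]#[N:1]`

`COC[C@H:4](C)[C:9](=O)[N:7]=[N+:6]=[N-:1]>>COC[C@H:4](C)[N:7]=[C:9]=O.[N:6]#[N:1]`

The pair shown is made of two reactions of a single class: from left to right as drawn, a Curtius rearrangement each time.

One change separates the two structures: the group on C4. The methoxycarbonyloxy member has the methoxycarbonyloxy group there, bonded to C4 through an oxygen atom; the methoxymethyl member has the methoxymethyl group there, bonded to C4 through its methylene carbon.

Left-hand side, for each member: a single molecule, an acyl azide. C4 is bonded to the carbonyl carbon C9, C9 is bonded to N7, and N7, N6 and N1 make up the azide chain, with a formal positive charge on N6 and a formal negative charge on N1.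

Right-hand side, for each member: two molecules. One is an isocyanate, with C4 bonded to N7 and N7 bonded to C9. The other is dinitrogen, made of N6 and N1, and neither of these atoms carries a formal charge now.

Bond changes, identical for both members: C4-N7 is a new bond. C4-C9 and N7-N6 are lost. C9-N7 rises to a double bond, and N6-N1 rises to a triple bond.

The varied group stands directly on C4, one of the atoms whose bonds change, on both sides of each reaction. On the left-hand side C4 holds it beside C9; on the right-hand side, beside N7.

The reaction energies compared are electronic ones, for the gas phase; either member's reaction energy is a difference between the separate, relaxed molecules of the two sides: right-hand side less left-hand side; at neither level is a structure relaxed again: reactants and products stand as optimised at B3LYP-D3(BJ)/def2-SVP; lower means further towards the negative; at 1.0 kcal/mol or less apart, two reaction energies are too close to call.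

The reaction energies at B3LYP-D3(BJ)/def2-SVP are -47.9 kcal/mol (the methoxycarbonyloxy member) and -46.1 kcal/mol (the methoxymethyl member): a difference of 1.8 kcal/mol, and the methoxycarbonyloxy member lies lower.

The methoxycarbonyloxy member has a reaction energy of -52.9 kcal/mol at B3LYP-D3(BJ)/def2-TZVP, the methoxymethyl member one of -50.7 kcal/mol; the two differ by 2.2 kcal/mol, with the methoxycarbonyloxy member the lower.

On paper, the methoxymethyl member's reaction forwards and the methoxycarbonyloxy member's backwards add up to an exchange, whose energy is the methoxymethyl member's reaction energy less the methoxycarbonyloxy member's.

The shifts from B3LYP-D3(BJ)/def2-SVP to B3LYP-D3(BJ)/def2-TZVP are -5.0 kcal/mol (the methoxycarbonyloxy member) and -4.6 kcal/mol (the methoxymethyl member); the difference was +1.8 kcal/mol and becomes +2.2 kcal/mol: a change of 0.4 kcal/mol.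

For 297 pairs from 203 reactions of the class, 0.2 kcal/mol is the median size of a difference's change, 4.9 kcal/mol that of a reaction energy's shift; in eight pairs out of ten the change is 0.5 kcal/mol or less; for the 148 pairs that can be ranked at B3LYP-D3(BJ)/def2-SVP, the ranking at B3LYP-D3(BJ)/def2-TZVP is the same in 136, reversed in none and too close to call in 12; this pair was itself counted.

If the pair is a new one of this class, take the difference at B3LYP-D3(BJ)/def2-TZVP to be its value at B3LYP-D3(BJ)/def2-SVP: within 0.5 kcal/mol of that value eight times out of ten; in 136 of the 148 ranked pairs the lower member stays the same; one reaction energy alone shifts by 4.9 kcal/mol in the median, at least double the 0.2 kcal/mol of a difference; what is measured is the change of level, not the error of either level.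

The rule, applied to this pair, misses by 0.4 kcal/mol, within the 0.5 kcal/mol allowed; at B3LYP-D3(BJ)/def2-SVP as at B3LYP-D3(BJ)/def2-TZVP, the lower reaction energy belongs to the methoxycarbonyloxy member.

How often such an estimate holds was counted on some computed cases of the class; for further cases it may hold less often.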